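`[N-:8]=[N+:9]=[O:6].C[C:5](C1OCCO1)=[CH2:2]`

You have two new bonds to make here, O6-C2 and N8-C5, and as drawn no bond breaks outright: `[N-:8]=[N+:9]=[O:6].C[C:5](C1OCCO1)=[CH2:2]>>C[C@:5]1(C2OCCO2)[N:8]=[N:9][O:6][CH2:2]1`. As drawn, from left to right, this step is a 1,3-dipolar cycloaddition of nitrous oxide to an alkene. What are you looking at on the left? Take the nitrous oxide: it is a chain of three atoms, with N9 in the middle bearing the formal positive charge, N8 at one end bearing the formal negative charge, and O6 at the other end. And the alkene? Its double bond runs from C2, a methylene end, to C5. That carbon carries two substituents: a methyl group and a ring of five atoms with two oxygens, joined through the ring carbon that stands between those oxygens. What happens to the drawn double bonds at the reacting atoms? O6-N9 drops to a single bond, and C2-C5 drops to a single bond. What do you get on the right? You get a new ring of five atoms with no formal charges left, in which C2 now bears O6 and C5 now bears N8 next to its two substituents. Geometries from B3LYP-D3(BJ)/def2-SVP; on them electronic energies in the gas phase, barriers from the separated molecules. -4.9 kcal/mol: by so much this step's barrier moves from B3LYP/def2-SVP, 28.5 kcal/mol, to B3LYP-D3(BJ)/def2-SVP, 23.6 kcal/mol. For that change the class's median is -5.6 kcal/mol over 284 steps computed alike; eight of ten lie between -6.5 kcal/mol and -4.7 kcal/mol; this step lies inside that span. What carries over to a next step computed alike is the barrier at B3LYP/def2-SVP plus the class's median, with an allowance of 0.9 kcal/mol, as an estimate of the barrier at B3LYP-D3(BJ)/def2-SVP: among the steps counted the allowance covered eight of ten or more. If nothing is added, this step's barrier at B3LYP/def2-SVP is 4.9 kcal/mol off the one at B3LYP-D3(BJ)/def2-SVP; adding the median gives 22.9 kcal/mol and leaves 0.7 kcal/mol: within the allowance. This step is one of the 284 steps counted.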